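Start with what is drawn. The first partner is `Cl[C:9]#[N+:3][N-:6]c1ccccc1`. Its chain runs from C9 through N3 to N6. C9 carries the chlorine, N6 carries the phenyl ring, and N3 sits between them. N3 has a formal positive charge and N6 a formal negative charge. The second partner is the alkyne `CCO[C:8]#[CH:5]`, with C8 and C5 joined by a triple bond. C8 carries the ethoxy group through its oxygen, and C5 carries a single hydrogen.

Each end of the chain has to find an alkyne carbon, and a ring of five atoms closes. There are two ways to line the partners up, and the practical question is which way round the alkyne goes on. One way is the substituted carbon at nitrogen path, `Cl[C:9]#[N+:3][N-:6]c1ccccc1.CCO[C:8]#[CH:5]>>CCO[c:8]1[n:6](-c2ccccc2)[n:3][c:9](Cl)[cH:5]1`, where C9-C5 forms and N6-C8 forms. Its product, `CCOc1cc(Cl)nn1-c1ccccc1`, has the ethoxy group on the ring carbon beside the phenyl-bearing nitrogen. The other way is the substituted carbon at carbon path, `Cl[C:9]#[N+:3][N-:6]c1ccccc1.CCO[C:8]#[CH:5]>>CCO[c:8]1[c:9](Cl)[n:3][n:6](-c2ccccc2)[cH:5]1`, where C9-C8 forms and N6-C5 forms. Its product, `CCO[c:8]1[cH:5][n:6](-c2ccccc2)[n:3][c:9]1Cl`, has the ethoxy carbon beside the chlorine-bearing carbon, and the carbon with the hydrogen sits on N6. The two products are isomers.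

The forecaster reasoned that oxygen lone-pair donation from the ethoxy group would make C5 the nucleophilic end of the alkyne and leave C8 with a partial positive charge. It reasoned that the chlorine would reinforce C9 as the electrophilic end of the dipole and that N6 would be the nucleophilic end. The forecaster judged that the best match would pair C5 with C9 and C8 with N6. That pairing would be the substituted carbon at nitrogen path. The rival pairing should be a mismatch. The forecaster thought that the ethoxy group beside the phenyl-bearing nitrogen would eat some of the electronic advantage. The forecaster expected that the substituted carbon at nitrogen path would have the lower barrier, and it guessed a figure for the gap.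

Unless the sentence names something else, read every energy as electronic energy at ωB97M-V/def2-TZVP on geometries from B3LYP-D3(BJ)/def2-SVP in the gas phase and every barrier as measured from the separated molecules. The blind forecast that the substituted carbon at nitrogen path would have the lower barrier holds: the barrier in electronic energy above the separated molecules at ωB97M-V/def2-TZVP//B3LYP-D3(BJ)/def2-SVP in the gas phase on the substituted carbon at carbon path, 5.9 kcal/mol, is higher than that on the substituted carbon at nitrogen path, 4.8 kcal/mol. On the size of the gap, the blind forecast of 3.0 kcal/mol for the gap by which the substituted carbon at nitrogen path would lie below the other, both barriers taken in electronic energy above the separated molecules at ωB97M-V/def2-TZVP//B3LYP-D3(BJ)/def2-SVP in the gas phase, came out 1.9 kcal/mol too large, which counts as a hit.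

Set side by side, the barrier in electronic energy above the separated molecules at ωB97M-V/def2-TZVP//B3LYP-D3(BJ)/def2-SVP in the gas phase of the substituted carbon at nitrogen path lies 1.1 kcal/mol below that of the substituted carbon at carbon path. The substituted carbon at nitrogen path is favoured over the substituted carbon at carbon path, of the paths computed.

Now to the transition states themselves, where the reacting atoms form a ring of five atoms on each path. For reading the bonds and atoms there, by bond order is meant the Wiberg bond order in the IAO basis, by charge the IAO charge, at B3LYP-D3(BJ)/def2-SVP. The transition state is early in both paths. For the first pair of new bonds, C9-C5 and N6-C8 are about equally far along at the transition state of the substituted carbon at nitrogen path. Turning to the rival pair, C9-C8 and N6-C5 are about equally far along at the transition state of the substituted carbon at carbon path. The two paths are about the same in the mean share of their change in bond order that the two forming bonds have made, the charge on C9, the charge on N6 and the synchronicity, all at the transition state.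

Next, the two alkyne carbons. The substituted carbon at nitrogen path shows C5 with a charge of -0.32 e at the transition state of the substituted carbon at nitrogen path and C8 with a charge of 0.17 e. The substituted carbon at carbon path shows C5 with a charge of -0.32 e at the transition state of the substituted carbon at carbon path and C8 with a charge of 0.14 e.

With the finished rings in hand, the reaction energy in electronic energy between the separate, relaxed molecules of the two sides at ωB97M-V/def2-TZVP//B3LYP-D3(BJ)/def2-SVP in the gas phase on the substituted carbon at nitrogen path, -124.5 kcal/mol, is lower than that on the substituted carbon at carbon path, -119.9 kcal/mol. A second pair of barriers stands beside the first: the barrier in electronic energy above the separated molecules at B3LYP-D3(BJ)/def2-SVP in the gas phase on the substituted carbon at carbon path, 2.7 kcal/mol, is higher than that on the substituted carbon at nitrogen path, 0.4 kcal/mol.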